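Start with what the drawing settles: `C[c:9]1o[c:5](C)[cH:4][cH:8]1.c1cc(C[CH:7]=[O:6])co1>>C[C@:9]12O[C@:5](C)([CH:4]=[CH:8]1)[O:6][C@H:7]2Cc1ccoc1`. A methyl group sits on C9 and another on C5, and the ring oxygen stands between those two carbons. C7 is the aldehyde carbon: it bears O6, one hydrogen and a methylene group that leads on to a second furan ring.

As drawn, from left to right, this step is a hetero-Diels-Alder reaction of a diene with a heterodienophile.

What has to change? C9-C7 forms and C5-O6 forms. C7-O6, C9-C8 and C5-C4 drop to single bonds, and C8-C4 rises to a double bond.

How hard should that be? From the structures one would expect the dimethylfuran ring to be a poor diene, because the new bonds would cost it its ring stabilization. The forecaster reasoned that a strong, polarized pi bond would make the carbonyl group a poor two-atom partner. The two methyl groups should help somewhat by raising the donor character of the diene. The forecaster reasoned that no acid would be on hand to activate the carbonyl.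

And the end point? The forecaster judged that two new single bonds would only partly repay the lost pi bonds and the oxygen-bridged bicycle. The step should still end downhill.

Any number needs its terms fixed, and here the level is ωB97M-V/def2-TZVP//B3LYP-D3(BJ)/def2-SVP in the gas phase, the energies are given in electronic energy and a barrier is counted from the separated molecules, unless something else is named. This step's numbers are for its exo transition state. What does the saddle point cost? The calculation arrives at a barrier that comes to 22.2 kcal/mol in electronic energy above the separated molecules at ωB97M-V/def2-TZVP//B3LYP-D3(BJ)/def2-SVP in the gas phase. On that climb, the blind forecast of 30.0 kcal/mol for the barrier in electronic energy above the separated molecules at ωB97M-V/def2-TZVP//B3LYP-D3(BJ)/def2-SVP in the gas phase came out 7.8 kcal/mol too high.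

Does the figure depend on the method? On the geometries optimised at B3LYP-D3(BJ)/def2-SVP, the saddle point's and those of the minima on both sides, the barrier in electronic energy above the separated molecules in the gas phase comes to 20.6 kcal/mol at B3LYP-D3(BJ)/def2-SVP, 19.5 kcal/mol at B3LYP-D3(BJ)/6-31G(d), 20.5 kcal/mol at PBE0-D3(BJ)/def2-TZVP, 21.6 kcal/mol at ωB97X-D/def2-SVP and 22.2 kcal/mol at ωB97M-V/def2-TZVP. Each departure from the level of the geometries deserves its own check. With B3LYP-D3(BJ)/def2-SVP as the reference, B3LYP-D3(BJ)/6-31G(d)//B3LYP-D3(BJ)/def2-SVP gives a barrier, counted from the separated molecules, that is 1.1 kcal/mol lower, in electronic energy in the gas phase. The next check runs the same way: with B3LYP-D3(BJ)/def2-SVP as the reference, PBE0-D3(BJ)/def2-TZVP//B3LYP-D3(BJ)/def2-SVP moves the barrier, counted from the separated molecules, by no more than 0.1 kcal/mol, in electronic energy in the gas phase: the two values count as about the same. The third one remains: with B3LYP-D3(BJ)/def2-SVP as the reference, ωB97X-D/def2-SVP//B3LYP-D3(BJ)/def2-SVP moves the barrier, counted from the separated molecules, by no more than 1.0 kcal/mol, in electronic energy in the gas phase: the two values count as about the same.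

Where does the step lead? The path ends with a 6.8 kcal/mol reaction energy in electronic energy between the minima at the two ends of the path at ωB97M-V/def2-TZVP//B3LYP-D3(BJ)/def2-SVP in the gas phase. It also carries a 13.8 kcal/mol reaction energy in electronic energy between the minima at the two ends of the path at B3LYP-D3(BJ)/def2-SVP in the gas phase. The separate molecules give a -1.3 kcal/mol reaction energy in electronic energy between the separate, relaxed molecules of the two sides at ωB97M-V/def2-TZVP//B3LYP-D3(BJ)/def2-SVP in the gas phase. The blind forecast of -6.0 kcal/mol for the reaction energy in electronic energy between the separate, relaxed molecules of the two sides at ωB97M-V/def2-TZVP//B3LYP-D3(BJ)/def2-SVP in the gas phase came out 4.7 kcal/mol too low.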